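`CC(C)/[CH:7]=[S+:6]/[O-:4].CC(C)(C)[C:9]#[CH:8]>>CC(C)[C@H:7]1[S:6][O:4][C:9](C(C)(C)C)=[CH:8]1`

`CC(C)/[CH:7]=[S+:6]/[O-:4].Clc1cccc([C:9]#[CH:8])c1>>CC(C)[C@@H:7]1[S:6][O:4][C:9](c2cccc(Cl)c2)=[CH:8]1`

The pair shown is made of two reactions of a single class: from left to right as drawn, a 1,3-dipolar cycloaddition of a sulfine (a thiocarbonyl oxide) to an alkyne each time.

The tert-butyl member and the 3-chlorophenyl member have the same sulfine on the left-hand side, `CC(C)/[CH:7]=[S+:6]/[O-:4]`. In it, C7 carries an isopropyl group and a hydrogen and is joined to S6 by a double bond; S6 bears a formal positive charge and O4 a formal negative charge. Beside it stands an alkyne with a triple bond between C8 and C9 and a hydrogen on C8: `[CH:8]#[C:9]C(C)(C)C` in the tert-butyl member, `[CH:8]#[C:9]c1cccc(Cl)c1` in the 3-chlorophenyl member. The right-hand side of each reaction is a single molecule, `CC(C)[C@@H:7]1[CH:8]=[C:9](C(C)(C)C)[O:4][S:6]1` in the tert-butyl member and `CC(C)[C@H:7]1[CH:8]=[C:9](c2cccc(Cl)c2)[O:4][S:6]1` in the 3-chlorophenyl member, with a ring of five atoms running from C7 through S6, O4, C9 and C8 back to C7. Two bonds are new there, C7-C8 and O4-C9. C7-S6 drops to a single bond, the triple bond C8-C9 has become a double bond, and the formal charges on S6 and O4 are gone. The group that is changed sits directly on C9, an atom whose bonds change: on an alkyne carbon on the left-hand side, and on the ring carbon bonded to O4 on the right-hand side. In the tert-butyl member, C9 is bonded to a carbon bearing three methyl groups. In the 3-chlorophenyl member, C9 is bonded to a benzene ring, and the chlorine stands on that ring, separated by one ring carbon from the carbon attached to C9.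

A reaction energy is, for both members, the difference between the separate, relaxed molecules of the two sides, left-hand side subtracted from right-hand side; reaction energies are ranked with their signs, the more negative being the lower, and not ranked at 1.0 kcal/mol or less apart; the same structures, those optimised at B3LYP-D3(BJ)/def2-SVP, are used at both levels; only the level changes; the reaction energies stay electronic and in the gas phase.

Taken at B3LYP-D3(BJ)/def2-SVP, the reaction energy is -68.4 kcal/mol in the tert-butyl member's case and -67.3 kcal/mol in the 3-chlorophenyl member's, so that the tert-butyl member lies 1.1 kcal/mol lower.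

The tert-butyl member's reaction energy at B3LYP-D3(BJ)/def2-TZVP amounts to -47.9 kcal/mol, the 3-chlorophenyl member's to -47.5 kcal/mol: too close to call, the difference being 0.4 kcal/mol.

On paper, the 3-chlorophenyl member's reaction forwards and the tert-butyl member's backwards add up to an exchange, whose energy is the 3-chlorophenyl member's reaction energy less the tert-butyl member's.

Putting B3LYP-D3(BJ)/def2-TZVP in place of B3LYP-D3(BJ)/def2-SVP shifts the tert-butyl member's reaction energy by +20.5 kcal/mol and the 3-chlorophenyl member's by +19.8 kcal/mol; the difference was +1.1 kcal/mol and becomes +0.4 kcal/mol: a change of 0.7 kcal/mol.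

Within the class (566 counted pairs from 461 reactions), 0.6 kcal/mol is the median size of a difference's change, 18.9 kcal/mol that of a reaction energy's shift; in eight pairs out of ten the change is 1.3 kcal/mol or less; of 435 pairs with a lower member at B3LYP-D3(BJ)/def2-SVP, that member is still the lower at B3LYP-D3(BJ)/def2-TZVP in 389, the other one in none, and the call is too close in 46; that count includes this pair.

For one more pair from the class, the difference at B3LYP-D3(BJ)/def2-TZVP can be put equal to the one at B3LYP-D3(BJ)/def2-SVP, a rule that is off by 1.3 kcal/mol or less eight times out of ten; the lower member stays the lower in 389 of 435 pairs that can be ranked; for a single reaction energy the median shift is 18.9 kcal/mol, two times the difference's 0.6 kcal/mol or more; agreement between the two settings is counted; the accuracy of either level is a separate matter.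

This pair: a change of 0.7 kcal/mol in the difference, within the 1.3 kcal/mol that covers eight pairs in ten; at B3LYP-D3(BJ)/def2-SVP the lower reaction energy belongs to the tert-butyl member; at B3LYP-D3(BJ)/def2-TZVP the call is too close.

How often such an estimate holds was counted on some computed cases of the class; for further cases it may hold less often.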